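Cyclopropyl member: `C1CC1[NH2+:1][BH3-:5].COC[CH:6]=[O:7]>>C1CC1[NH:1][BH2:5].COC[CH2:6][OH:7]`

Propyl member: `CCC[NH2+:1][BH3-:5].COC[CH:6]=[O:7]>>CCC[NH:1][BH2:5].COC[CH2:6][OH:7]`

Taken from left to right as drawn, the one reaction is a transfer of two hydrogens from an amine borane to a carbonyl group and so is the other.

Same in both members: the aldehyde on the left, with a methoxy group on the carbon next to C6, and the alcohol it turns into on the right. Also the same: the bonds change at N1, B5, C6 and O7, and H5 and H1 are the hydrogens involved. The other left-hand molecule is an amine borane, with a formal plus charge on N1 and a formal minus charge on B5; H1 is on N1 and H5 is on B5. The other right-hand molecule is an aminoborane with no formal charges. Bonds, told once for both members: H5-C6 forms and H1-O7 forms, both in the alcohol. H1-N1 breaks and B5-H5 breaks. C6-O7 drops to a single bond. The one changed group is the substituent on N1. In the cyclopropyl member it is a three-membered carbon ring, attached through one ring carbon. In the propyl member it is an open chain of three carbons, attached through its end carbon. On the left it belongs to the amine borane, on the right to the aminoborane, directly on N1 both times, and N1 is an atom whose bonds change.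

Lower means further towards the negative; at 1.0 kcal/mol or less apart, two reaction energies are too close to call; both reaction energies are defined alike: the difference between the separate, relaxed molecules of the two sides, with the left-hand side subtracted; neither the kind of energy nor the level changes: each number is an electronic reaction energy at B3LYP-D3(BJ)/def2-SVP; structures are not part of the comparison: reactants and products are the gas-phase ones in both media.

The cyclopropyl member's reaction energy in the gas phase amounts to -25.5 kcal/mol, the propyl member's to -24.9 kcal/mol: a difference of 0.6 kcal/mol, too close to call.

In a conductor-like polarizable continuum model of acetonitrile the cyclopropyl member shows a reaction energy of -16.4 kcal/mol, the propyl member one of -14.3 kcal/mol; the cyclopropyl member's reaction energy is the lower of the two, by 2.1 kcal/mol.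

Subtracting the cyclopropyl member's reaction energy from the propyl member's gives the energy of a formal exchange: the propyl member's reaction forwards, the cyclopropyl member's backwards.

The step from the gas phase to the conductor-like model of acetonitrile changes the reaction energy of the cyclopropyl member by +9.1 kcal/mol and that of the propyl member by +10.6 kcal/mol; the difference was +0.6 kcal/mol and becomes +2.1 kcal/mol: a change of 1.5 kcal/mol.

Within the class (271 counted pairs from 249 reactions), by size, reaction energies shift by 10.4 kcal/mol in the median and differences change by 0.6 kcal/mol; eight in ten differences change by no more than 1.3 kcal/mol; a lower member is named in the gas phase in 198 pairs; in the conductor-like model of acetonitrile that member stays lower in 183, gives way in 1, and the call is too close in 14; this pair was itself counted.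

On a further pair from this class, take the difference in the conductor-like model of acetonitrile to be its value in the gas phase: within 1.3 kcal/mol of that value eight times out of ten; the lower member stays the lower in 183 of 198 pairs that can be ranked; single reaction energies are shifted at least twice as much, 10.4 kcal/mol against 0.6 kcal/mol in the median; whether the continuum model is right in itself, these counts do not say.

Held against that rule, this pair's difference changes by 1.5 kcal/mol, outside the rule's 1.3 kcal/mol; in the gas phase no lower member can be named, while in the conductor-like model of acetonitrile the cyclopropyl member lies lower.

How often such an estimate holds was counted on some computed cases of the class; for further cases it may hold less often.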